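Drawn reaction: `c1nc(C(=O)/[CH:7]=[CH:6]/c2c(ccc(c2)OC)OC)ccc1.[CH:9]1=[CH:1]C[CH:8]=[CH:2]1.O=c1c(c(Nc2ccccc2)c1=O)Nc1ccccc1>>C1[C@@H:1]2[C@@H:6]([C@H:7]([C@H:8]1[CH:2]=[CH:9]2)C(=O)c1ccccn1)c1cc(ccc1OC)OC.N(c1c(c(c1=O)=O)Nc1ccccc1)c1ccccc1`. In the substrate, C6 carries the dimethoxyphenyl ring and C7 carries the carbonyl group with the pyridine ring on it. In the cyclopentadiene, C1 and C8 are the two diene ends, joined through the ring's methylene carbon, with C9 and C2 between them. C6-C1 and C7-C8 are the new bonds. C9-C2 rises to a double bond, while C6-C7, C1-C9 and C2-C8 each drop to a single bond. The diphenylsquaramide stands unchanged on both sides. As drawn, the step is a Diels-Alder reaction of an unsaturated carbonyl compound with a squaramide beside it.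

The forecaster saw the drawings, the changing bonds, the method and what was asked, but no number. The forecaster pictured the diphenylsquaramide binding the ketone oxygen through its two nitrogen-hydrogen groups. It reasoned that this binding would draw electron density from the alkene. The forecaster reasoned that C6 would be the electrophilic end, so C1 should bond to it first. The forecaster argued that the aryl ring on C6 would work against strong asynchrony. The forecaster judged that the binding would widen the gap somewhat. It concluded that the gap would be moderate, with C6-C1 shorter than C7-C8 in the transition structure.

For the barrier, the forecaster reasoned from a simple vinyl ketone with the cyclopentadiene as its reference. The aryl ring on C6 should raise the barrier noticeably, since the conjugation of the alkene would be lost. The squaramide binding should take part of that back, and the pyridyl ketone should help a little. Contact present in the reactants was thought to keep the barrier from being very low.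

Now the calculation. A neural network potential named OrbMol v2 supplied coordinates and energies. The potential was trained to match ωB97M-V/def2-TZVPD. A small network trained on related steps at the potential's target DFT level corrected both geometries and energies. Numbers mean gas-phase electronic energy, measured from the minimum at the start of the path; in that minimum the molecules form a single complex. The climb to the transition state comes out as a barrier of 15.0 kcal/mol. The blind forecast of 15.0 kcal/mol for the barrier is exactly the calculated value. The step overall has a reaction energy that comes to -20.2 kcal/mol, from start to end of the path, where the products stay together as one complex. The start is one located arrangement of the partners, in one conformer, which need not be the lowest.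

On to the bonds. GFN2-xTB gave the Wiberg bond orders. The transition state shows a C6-C1 bond order of 0.41 at the saddle point and a C7-C8 bond order of 0.18. The alkene of the substrate has a C6-C7 bond order of 1.36. The diene carbons show a C1-C9 bond order of 1.40, a C9-C2 bond order of 1.39 and a C2-C8 bond order of 1.52.

Lengths next. The product has C6-C1 at 1.57 Å at the path's product end. The saddle point has C6-C1 of length 2.04 Å. The guess of 2.15 Å for C6-C1 is 0.11 Å longer than the calculated value. For the partner bond, the product has C7-C8 at 1.58 Å in the path's last minimum. The saddle point has C7-C8 of length 2.43 Å. The guess of 2.45 Å for C7-C8 is 0.02 Å longer than the calculated value. Not drawn is a hydrogen bond at all three points, from a hydrogen on nitrogen of the diphenylsquaramide to a carbonyl oxygen (two bonds from C7). The drawing leaves out a hydrogen bond from another hydrogen on nitrogen of the diphenylsquaramide to a carbonyl oxygen (two bonds from C7), present at the transition state and at the end. The carbonyl group on the alkene lies under the diene (endo), and the other approach is not told here.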